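The forecaster could see the structures and the bonds that change, and it could see no number of the calculation. What does the drawing offer? The step as drawn is `C/[N:4]=[N+:8](\C)[N-:6]C(=O)CC#N.CO[C:9]#[CH:3]>>CO[C:9]1=[CH:3][N:6](C(=O)CC#N)[N:8](C)[N:4]1C`. The step drawn here, read from left to right, is a 1,3-dipolar cycloaddition of an azimine to an alkyne. Partner A is `C/[N:4]=[N+:8](\C)[N-:6]C(=O)CC#N`, which bears N4, N6 and N8, and partner B is `[CH:3]#[C:9]OC`, which bears C3 and C9. N4 and N8 each carry a methyl group, and N6 carries the cyanoacetyl group. C9 carries the methoxy group and C3 carries the terminal hydrogen. Two bonds form, N4-C9 and N6-C3, and a five-membered ring closes through N4, N8, N6, C3 and C9.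

What can be inferred from that alone? The forecaster reasoned that the oxygen on C9 pushes density onto C3. It reasoned, probably mistakenly, that the acyl group on N6 makes that nitrogen the electrophilic end of the dipole; that end is more likely N4, as the acyl group stabilises the negative charge on N6. The forecaster expected N6 to reach for C3, with N6-C3 clearly the shorter bond at the transition state. The forecaster expected N4-C9 to lag, because it pictured N4, on the same probably mistaken premise, as the donor end and C9 as only weakly electron-poor. The forecaster thought an alkyne should be a reluctant partner, yet the ends it took to be complementary should lower the cost. It reasoned that organising two partners would add a penalty to the free energy. The forecaster judged that the ring would be only partly closed, with one bond advanced and the other long. It concluded that the transition state would be central.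

Is there a saddle point between the two ends? The calculation locates one with a single imaginary frequency of 369i cm-1, and along the path the bonds change in one stage. How long are the forming bonds there? The optimised structure has N4-C9 at 2.07 Å at the transition state. The forecast of 2.45 Å for N4-C9 was 0.38 Å too long. And at the acylated nitrogen? The saddle point shows N6-C3 at 2.26 Å. The forecast of 2.05 Å for N6-C3 was 0.21 Å too short.

A length by itself leaves open how much of the finished bond is present. The product end supplies the yardstick, with N4-C9 at 1.40 Å at the product end of the path and N6-C3 at 1.44 Å. Bond order is a second measure. By bond order is meant the Wiberg bond order in the IAO basis, by charge the IAO charge, at B3LYP-D3(BJ)/def2-SVP. The saddle point carries an N4-C9 bond order of 0.34 at the transition state and an N6-C3 bond order of 0.26. In the old framework the calculation finds a C9-C3 bond order of 2.38, an N4-N8 bond order of 1.33 and an N8-N6 bond order of 1.26. How far have the new bonds come? N4-C9 has made 32% of its change in bond order, and N6-C3 has made 26% of its change in bond order. On average the two forming bonds stand at 29% of their change in bond order, with a synchronicity of 0.91 at the transition state. The blind forecast that the transition state would be central does not hold: this is an early transition state.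

Now the energy. Unless something else is named, an energy here is a free energy (harmonic, 1 atm) at ωB97M-V/def2-TZVP on geometries from B3LYP-D3(BJ)/def2-SVP in the gas phase, and a barrier is counted from the complex of the two partners. What does the step deliver from end to end? The path shows a reaction energy in free energy (harmonic, 1 atm) between the minima at the two ends of the path at ωB97M-V/def2-TZVP//B3LYP-D3(BJ)/def2-SVP in the gas phase that comes to -52.2 kcal/mol. What does the saddle point cost the two partners in shape? The electronic distortion energy of partner A at B3LYP-D3(BJ)/def2-SVP in the gas phase, 8.9 kcal/mol, is smaller than that of partner B, 10.3 kcal/mol. Against those costs stands an electronic interaction energy of -14.4 kcal/mol between the two distorted partners at the transition state at B3LYP-D3(BJ)/def2-SVP in the gas phase. How high, finally, is the climb? On the geometries optimised at B3LYP-D3(BJ)/def2-SVP, the saddle point's and those of the minima on both sides, the barrier in free energy (harmonic, 1 atm) above the complex of the two partners in the gas phase comes to 16.1 kcal/mol at B3LYP-D3(BJ)/def2-SVP, 18.1 kcal/mol at B3LYP/6-31G(d), 14.4 kcal/mol at PBE0-D3(BJ)/def2-SVP, 16.8 kcal/mol at PBE0-D3(BJ)/def2-TZVP and 19.7 kcal/mol at ωB97M-V/def2-TZVP. The blind forecast of 22.0 kcal/mol for the barrier in free energy (harmonic, 1 atm) above the complex of the two partners at ωB97M-V/def2-TZVP//B3LYP-D3(BJ)/def2-SVP in the gas phase was 2.3 kcal/mol too high.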